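Start with what sits around the reacting atoms in the drawing: `N#Cc1ccc(/[CH:7]=[CH:1]/[CH2:4][N:8]=[N+:2]=[N-:6])cc1>>N#Cc1ccc([C@H:7]([CH:1]=[CH2:4])[N:6]=[N+:2]=[N-:8])cc1`. The step drawn here, read from left to right, is a [3,3]-sigmatropic shift of an allylic azide (Winstein rearrangement). On the left, C7 carries one hydrogen and a benzene ring with a cyano group in the para position, and a double bond joins it to C1, which also carries one hydrogen. C1 is bonded to the methylene carbon C4, and C4 holds the azide through N8. The azide chain runs N8, N2, N6, with the positive charge drawn on N2 and the negative charge on the end atom N6. On the right, the chain hangs from C7 by way of N6, and N8 is the end atom with the negative charge. The new bond N6-C7 forms, and N8-C4 breaks. C4-C1 rises to a double bond, and C1-C7 drops to a single bond, which makes C1 and C4 a vinyl group on C7. In the product, C7 is a stereocentre with four different partners: hydrogen, the cyanophenyl ring, N6 and C1. All barriers rest on electronic energies from B3LYP-D3(BJ)/def2-SVP; every barrier is taken from the reactant at its lowest located minimum; the structures are the gas-phase ones throughout, and a solvent model is laid on them in single-point calculations. This step has a barrier of 25.9 kcal/mol in the gas phase and one of 25.0 kcal/mol in a conductor-like polarizable continuum model of toluene; that makes a shift of -0.9 kcal/mol. Looking at all 140 counted steps of this class, this change of medium moves the barrier by -0.9 kcal/mol in the median; -1.4 kcal/mol to -0.4 kcal/mol covers eight of ten steps; this step, itself counted, lies within that span. Turning to a further step of this class, the class's rule gives that step's barrier in the conductor-like model of toluene as the one in the gas phase less 0.9 kcal/mol, plus or minus 0.5 kcal/mol, the farthest that the span runs from its median; such a margin leaves the continuum model's own error aside; with 0.5 kcal/mol of margin on 0.9 kcal/mol, eight cases of ten share the sign of the shift, while its size runs from -1.4 kcal/mol to -0.4 kcal/mol. For the step at hand, 25.9 kcal/mol less 0.9 kcal/mol gives 25.0 kcal/mol, the very value computed in the conductor-like model of toluene, to the tenth; without the 0.9 kcal/mol of the rule the gap is 0.9 kcal/mol.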